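`[CH:4]#[CH:7].c1coc([S:1][OH:3])c1`

Begin with what stays the same in both reactions. You have the same partner, `C#C`, and the same reacting unit on the other molecule: a sulfur S1 carrying an oxygen O3 with its hydrogen H3. Here is the drawn reaction for the 2-furyl member: `[CH:4]#[CH:7].c1coc([S:1][OH:3])c1>>c1coc([S@@:1]([CH:7]=[CH2:4])=[O:3])c1`. Read it atom by atom and you see H3 travel from O3 to C4, and C7 end up bonded to S1. Two bonds form, C4-H3 and C7-S1, and one breaks, O3-H3, all in the same step.

What differs? One group, on S1. The 2-furyl member starts from `[OH:3][S:1]c1ccco1`, the cyclobutyl member from `[OH:3][S:1]C1CCC1`. Where does that group sit relative to the reacting atoms? Directly on S1, an atom that takes part in a forming bond, and next to O3, the atom that gives up H3.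

That leaves you with open questions. What does the swap do to the barrier? Does it touch C7-S1, the bond at the group's own atom? Does it reach the two bonds to H3, and where does the step end?

To put energies on this, here the level is ωB97M-V/def2-TZVP//B3LYP-D3(BJ)/def2-SVP in the gas phase, energies are told in electronic energy and a barrier is measured from the separated molecules, save where something else is named. For the barrier itself, going from the cyclobutyl member to the 2-furyl member raises the barrier in electronic energy above the separated molecules at ωB97M-V/def2-TZVP//B3LYP-D3(BJ)/def2-SVP in the gas phase by 4.8 kcal/mol, from 13.2 kcal/mol to 18.0 kcal/mol.

Now look inside each transition state. For the bonds, by bond order is meant the Wiberg bond order in the IAO basis, at B3LYP-D3(BJ)/def2-SVP. Start with C7-S1, the bond at the atom that carries the group. How long is it in each member, and how far has it come? The two members are about the same in the C7-S1 distance and the share of its change in bond order that C7-S1 has made, all at the transition state.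

Then turn to C4-H3, the new bond from the partner's carbon C4 to H3. How long is it? C4-H3 at the transition state of the cyclobutyl member, 1.50 Å, is longer than that bond at the transition state of the 2-furyl member, 1.43 Å. And how far has it come in bond order? The share of its change in bond order that C4-H3 has made at the transition state of the 2-furyl member, 39%, is larger than that at the transition state of the cyclobutyl member, 33%.

Then take O3-H3, the bond that breaks on the oxygen next to S1. What is its length? O3-H3 at the transition state of the 2-furyl member, 1.17 Å, is longer than that bond at the transition state of the cyclobutyl member, 1.13 Å. How much of its change has it made? The share of its change in bond order that O3-H3 has made at the transition state of the 2-furyl member, 40%, is larger than that at the transition state of the cyclobutyl member, 34%.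

Inside each member, which of the two bonds to H3 has come further? At the transition state of the 2-furyl member, O3-H3 and C4-H3 are about equally far along, and O3-H3 and C4-H3 are about equally far along at the transition state of the cyclobutyl member.

Where does the step end? The 2-furyl member gives `C=C[S@@](=O)c1ccco1`, the cyclobutyl member gives `C=C[S@](=O)C1CCC1`. For the whole step, the reaction energy in electronic energy between the separate, relaxed molecules of the two sides at ωB97M-V/def2-TZVP//B3LYP-D3(BJ)/def2-SVP in the gas phase for the cyclobutyl member, -33.0 kcal/mol, is lower than that for the 2-furyl member, -25.9 kcal/mol.

Does the C4-H3 distance at the transition state go along with the barrier in this pair?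

In this pair the lower barrier in electronic energy above the separated molecules at ωB97M-V/def2-TZVP//B3LYP-D3(BJ)/def2-SVP in the gas phase goes with the longer C4-H3 distance at the transition state.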